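In `CC[C:1](=[C:10]=[O:9])[C:5](C)=[O:4].C[C:7]#[C:8]C>>CC[c:1]1[c:10](=[O:9])[c:8](C)[c:7](C)[o:4][c:5]1C` the bonds to make are O4-C7 and C10-C8, and the bonds to give up are one bond each out of the double bond O4-C5, the double bond C1-C10 and the triple bond C7-C8. As drawn, from left to right, this step is a [4+2] cycloaddition of an alpha-oxoketene with an alkyne to a 4H-pyran-4-one.

The alpha-oxoketene, `CC[C:1](=[C:10]=[O:9])[C:5](C)=[O:4]`, holds four of the reacting atoms in one open chain. O4 is doubly bonded to C5, C5 is singly bonded to C1, and C1 is doubly bonded to C10. C10 carries O9 through a second double bond, which gives the cumulated ketene unit running from C1 through C10 to O9. Beyond the chain, C5 bears a methyl group and C1 bears an ethyl group. C10 bears nothing but C1 and O9, and O4 is a terminal carbonyl oxygen. The alkyne, `C[C:7]#[C:8]C`, brings the other two reacting atoms. C7 and C8 each bear one methyl group and carry no hydrogen, and the two ends are identical as drawn until the labels tell them apart.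

The labels pair the ends of the chain with the ends of the alkyne: O4 bonds to C7, and C10 bonds to C8. The new O4-C7 and C10-C8 bonds close a six-membered ring of O4, C5, C1, C10, C8 and C7. In that ring C5-C1 rises to a double bond, O4-C5 drops to a single bond, and C1-C10 drops to a single bond. C7-C8 is now drawn as a double bond, and C10-O9 is drawn double on both sides, as the carbonyl group of the ring. O4 is now a ring oxygen between C5 and C7. All the atoms of both molecules stand in the one product, `CCc1c(C)oc(C)c(C)c1=O`.

Both barriers count from the separated molecules, at B3LYP-D3(BJ)/def2-SVP, with geometries and harmonic frequencies of that level, as ideal gases at 298.15 K and 1 atm each; in this class two molecules meet at the saddle point. Added here are the changes in zero-point energy and thermal enthalpy and the entropy term, which is minus the temperature times the change in entropy. This reaction's barrier: 17.0 kcal/mol in electronic energy, 31.1 kcal/mol in free energy; the correction is +14.1 kcal/mol. The entropy term alone comes to +13.8 kcal/mol: at the saddle point two molecules move as one unit, and free motion has turned into vibration. In the 239 reactions counted for this class the median correction is +12.7 kcal/mol, four in five from +11.4 kcal/mol to +13.9 kcal/mol; here it lies over that range. For a further reaction of the class: its electronic barrier plus 12.7 kcal/mol, margin 1.3 kcal/mol: enough in at least four of five counted reactions. Here: 29.7 kcal/mol by the sum, 31.1 kcal/mol by the calculation: 1.4 kcal/mol apart, outside the margin.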